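`C[S@:5](=O)[O:4][CH2:6][C:1](F)=[CH2:7]`

A: A ring of five atoms, S5, O4, C6, C1 and C7, carries the change at the saddle point of `C[S@:5](=O)[O:4][CH2:6][C:1](F)=[CH2:7]>>C[S@@:5](=O)([CH2:7][C:1](F)=[CH2:6])=[O:4]`.

B: Read the two ends for me before we talk about energies.

A: As drawn, from left to right, this step is a [2,3] rearrangement of an allyl sulfinate to an allyl sulfone. On the left, S5 bears a methyl group and an oxygen, and it holds O4, which leads through the methylene C6 to C1. C1 bears the fluorine and is drawn double to the methylene C7.

B: And on the right?

A: S5 still has its methyl group and that oxygen, but it now has C7 as a neighbour. The bond C7-S5 forms and C6-O4 breaks. C7-C1 drops to a single bond, C1-C6 rises to a double bond and O4-S5 rises to a double bond. The fluorine stays on C1 at both ends.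

B: Where do the structures come from?

A: The saddle point and the minima on both sides were optimised at B3LYP-D3(BJ)/def2-SVP for the gas phase. Every other level is a single point on those geometries.

B: Then two questions are open. What does each other level do to the barrier, and how high is the barrier at each one?

A: The setting, unless another is named: electronic energy, B3LYP-D3(BJ)/def2-SVP, the gas phase, with a barrier measured from the reactant at its lowest located minimum. Start with the dispersion term in the geometry's own level: at B3LYP-D3(BJ)/def2-SVP, in electronic energy, the D3(BJ) dispersion term lowers the barrier, counted from the reactant at its lowest located minimum, by 1.5 kcal/mol.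

B: Now M06-2X/6-31G(d), on the same structures.

A: With B3LYP-D3(BJ)/def2-SVP as the reference, M06-2X/6-31G(d)//B3LYP-D3(BJ)/def2-SVP gives a barrier, counted from the reactant at its lowest located minimum, that is 6.9 kcal/mol higher, in electronic energy in the gas phase.

B: And ωB97X-D/def2-SVP?

A: With B3LYP-D3(BJ)/def2-SVP as the reference, ωB97X-D/def2-SVP//B3LYP-D3(BJ)/def2-SVP gives a barrier, counted from the reactant at its lowest located minimum, that is 6.3 kcal/mol higher, in electronic energy in the gas phase.

B: Give me the barriers themselves, in that order of levels.

A: Level after level on the same structures (the saddle point and the minima on both sides, from B3LYP-D3(BJ)/def2-SVP), the barrier in electronic energy above the reactant at its lowest located minimum in the gas phase reads 39.1 kcal/mol at B3LYP-D3(BJ)/def2-SVP, 40.6 kcal/mol at B3LYP/def2-SVP, 46.0 kcal/mol at M06-2X/6-31G(d) and 45.4 kcal/mol at ωB97X-D/def2-SVP.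

B: That leaves the two ends of the step. How far apart do the reactant and the product lie at each level?

A: The calculation returns a reaction energy of 3.8 kcal/mol in electronic energy between the reactant and the product, each at its lowest located minimum at B3LYP-D3(BJ)/def2-SVP in the gas phase.

B: And the next level?

A: Next comes a reaction energy of 5.3 kcal/mol in electronic energy between the reactant and the product, each at its lowest located minimum at B3LYP/def2-SVP//B3LYP-D3(BJ)/def2-SVP in the gas phase.

B: The remaining two?

A: The third entry is a reaction energy of 0.5 kcal/mol in electronic energy between the reactant and the product, each at its lowest located minimum at M06-2X/6-31G(d)//B3LYP-D3(BJ)/def2-SVP in the gas phase. The fourth is a reaction energy of 1.2 kcal/mol in electronic energy between the reactant and the product, each at its lowest located minimum at ωB97X-D/def2-SVP//B3LYP-D3(BJ)/def2-SVP in the gas phase. Outside that comparison, ωB97M-V/def2-TZVP, which benchmarks usually find more accurate, gives this step a barrier of 38.9 kcal/mol and a reaction energy of -12.0 kcal/mol on the same geometries. In electronic energy the step is therefore downhill, not uphill.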